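Notes to self on the cycloaddition of `[CH2:2]=[CH:7]/[CH:6]=[CH:5]/Br` with `CN1C(=O)[CH:4]=[CH:1]C1=O`, giving `CN1C(=O)[C@@H:1]2[C@H:5](Br)[CH:6]=[CH:7][CH2:2][C@@H:4]2C1=O`. Start with what sits where. The diene chain runs C5, C6, C7, C2; bromine sits on C5, and C2 is a plain methylene end. In the other partner, C4 and C1 share a double bond, and each of them is joined to a carbonyl carbon of the imide ring, whose nitrogen carries a methyl group. C2-C4 forms and C5-C1 forms. C7-C6 rises to a double bond. C2-C7 drops to a single bond, and so does C6-C5, and so does C4-C1. At the transition state the reacting atoms make a ring of six, and the shape is endo.

Before any numbers, the outside estimate. The forecaster reasoned that the carbonyl groups pull electron density out of the imide double bond, so that the barrier should come out low for this class. It thought that the lone pairs on bromine could help the bond at the diene terminus, but that the inductive pull of bromine would push the barrier up somewhat. It also expected a small cost for bringing the diene into the geometry needed for ring closure. For the reaction energy, the forecaster argued that trading two pi bonds for two sigma bonds would release a lot of energy, and that lost diene conjugation should trim this slightly.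

Convention for everything below: energies are given in electronic energy at ωB97M-V/def2-TZVP//B3LYP-D3(BJ)/def2-SVP in the gas phase, unless something else is named, and a barrier is counted from the separated molecules. For the saddle point the calculation gives a barrier in electronic energy above the separated molecules at ωB97M-V/def2-TZVP//B3LYP-D3(BJ)/def2-SVP in the gas phase that comes to 13.2 kcal/mol. On the height of that climb, the blind forecast of 17.0 kcal/mol for the barrier in electronic energy above the separated molecules at ωB97M-V/def2-TZVP//B3LYP-D3(BJ)/def2-SVP in the gas phase lies 3.8 kcal/mol over the calculated value. The blind forecast of -37.0 kcal/mol for the reaction energy in electronic energy between the separate, relaxed molecules of the two sides at ωB97M-V/def2-TZVP//B3LYP-D3(BJ)/def2-SVP in the gas phase lies 13.3 kcal/mol over the calculated value.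

Now the kinds of energy. Going from electronic energy to electronic energy with zero-point energy at B3LYP-D3(BJ)/def2-SVP in the gas phase raises the barrier, counted from the separated molecules, by 1.6 kcal/mol. Next, going from electronic energy to enthalpy at B3LYP-D3(BJ)/def2-SVP in the gas phase moves the barrier, counted from the separated molecules, by 0.9 kcal/mol, which counts as about the same. The free energy of activation is the free energy of the saddle point minus that of the starting molecules, thermal and entropy terms included. Going from electronic energy to free energy (harmonic, 1 atm) at B3LYP-D3(BJ)/def2-SVP in the gas phase raises the barrier, counted from the separated molecules, by 14.2 kcal/mol. With the other handling of the low modes, going from electronic energy to free energy (low modes after Grimme, 1 atm) at B3LYP-D3(BJ)/def2-SVP in the gas phase raises the barrier, counted from the separated molecules, by 15.5 kcal/mol. Changing the standard state leaves a barrier in free energy (harmonic, 1 M) above the separated molecules at ωB97M-V/def2-TZVP//B3LYP-D3(BJ)/def2-SVP in the gas phase that comes to 25.5 kcal/mol.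

Last, the levels on the same geometries: with the saddle point and the minima on both sides kept as optimised at B3LYP-D3(BJ)/def2-SVP, the barrier in electronic energy above the separated molecules in the gas phase comes to 6.2 kcal/mol at B3LYP-D3(BJ)/def2-SVP, 6.3 kcal/mol at B3LYP-D3(BJ)/6-31G(d), 10.4 kcal/mol at B3LYP-D3(BJ)/def2-TZVP, 7.9 kcal/mol at PBE0-D3(BJ)/def2-TZVP and 13.2 kcal/mol at ωB97M-V/def2-TZVP.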